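Question: for the rearrangement `O=[N+]([O-])c1c[c:4]([O:3][CH2:7][CH:8]=[CH2:1])[cH:11][cH:6][cH:2]1>>O=[N+]([O-])C1=C[C:4](=[O:3])[C@H:11]([CH2:1][CH:8]=[CH2:7])[CH:6]=[CH:2]1`, which numbers can all be quoted as the barrier of its one saddle point?

The answer begins with the bonds. C11-C1 forms and O3-C7 breaks. In the drawn structures C4-O3 rises to a double bond, C7-C8 rises to a double bond, and C8-C1 drops to a single bond. The allyl group thus leaves the oxygen atom and arrives, turned end for end, on the ring carbon next to C4. The reacting atoms form a ring of six atoms in the transition state, and its shape is a boat. There is one molecule on the reactant side, `C=CCOc1cccc([N+](=O)[O-])c1`, and one on the product side, `C=CC[C@@H]1C=CC([N+](=O)[O-])=CC1=O`. How high is the climb, and how does the figure depend on the kind of energy, the level of theory and the medium?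

A convention comes before any number: energies are given in electronic energy at M06-2X/def2-TZVP//B3LYP-D3(BJ)/def2-SVP in the gas phase, unless something else is named, and a barrier is counted from the minimum at the reactant end of the path. At this level the calculation gives a barrier of 46.9 kcal/mol.

Zero-point energy is the vibrational energy that a molecule keeps even at absolute zero. At this level, going from electronic energy to electronic energy with zero-point energy lowers the barrier by 1.9 kcal/mol.

Enthalpy adds the thermal energy of translation, rotation and vibration at the chosen temperature. Here the calculation gives a barrier of 44.8 kcal/mol in enthalpy above the minimum at the reactant end of the path at M06-2X/def2-TZVP//B3LYP-D3(BJ)/def2-SVP in the gas phase.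

Free energy takes the entropy into account as well, with every vibration treated as a harmonic oscillator. The calculation then gives a barrier of 45.8 kcal/mol in free energy (harmonic, 1 atm) above the minimum at the reactant end of the path at M06-2X/def2-TZVP//B3LYP-D3(BJ)/def2-SVP in the gas phase.

The treatment of low modes after Grimme blends, for each vibration, the entropy of a harmonic oscillator with that of a free rotor, and the softer the vibration, the greater the share of the rotor; zero-point energy and enthalpy stay harmonic. With this treatment the calculation gives a barrier of 45.5 kcal/mol in free energy (low modes after Grimme, 1 atm) above the minimum at the reactant end of the path at M06-2X/def2-TZVP//B3LYP-D3(BJ)/def2-SVP in the gas phase.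

The standard state fixes the pressure or the concentration to which the free energy refers. For the other standard state the calculation gives a barrier of 45.5 kcal/mol in free energy (low modes after Grimme, 1 M) above the minimum at the reactant end of the path at M06-2X/def2-TZVP//B3LYP-D3(BJ)/def2-SVP in the gas phase.

The next choice is the level of theory, with the geometry kept fixed. By the calculations, on this one geometry the barrier in electronic energy comes to 38.5 kcal/mol at B3LYP-D3(BJ)/def2-SVP, 47.8 kcal/mol at ωB97M-V/def2-SVP, 46.8 kcal/mol at ωB97X-D/def2-SVP and 46.9 kcal/mol at M06-2X/def2-TZVP. Against the geometry's own level, going from B3LYP-D3(BJ)/def2-SVP to ωB97M-V/def2-SVP//B3LYP-D3(BJ)/def2-SVP raises the barrier by 9.3 kcal/mol, and going from B3LYP-D3(BJ)/def2-SVP to ωB97X-D/def2-SVP//B3LYP-D3(BJ)/def2-SVP raises the barrier by 8.2 kcal/mol.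

The medium is the remaining choice. By the calculation, going from the gas phase to a conductor-like polarizable continuum model of toluene at B3LYP-D3(BJ)/def2-SVP lowers the barrier by 1.2 kcal/mol, and going from the gas phase to a conductor-like polarizable continuum model of acetonitrile at B3LYP-D3(BJ)/def2-SVP lowers the barrier by 2.3 kcal/mol.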